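`O=c1o[cH:3][cH:5][cH:9][c:8]1Cl.CC(C)(C)[C:6]#[CH:1]>>CC(C)(C)[C:6]1=[CH:1][C@@H:3]2OC(=O)[C@@:8]1(Cl)[CH:9]=[CH:5]2`

`O=c1o[cH:3][cH:5][cH:9][c:8]1Cl.c1coc([C:6]#[CH:1])c1>>O=C1O[C@@H:3]2[CH:5]=[CH:9][C@@:8]1(Cl)[C:6](c1ccco1)=[CH:1]2`

Each of the two reactions drawn here, read from left to right, is a Diels-Alder reaction of a 2-pyrone with an alkyne.

The single change between the two structures is the group on C6 of the alkyne: the tert-butyl member carries a tert-butyl group there, and the 2-furyl member carries a 2-furyl group, attached through the furan carbon that is bonded to the ring oxygen. C6 is a reacting atom, so the changed group sits directly on an atom that gains a bond. Each alkyne is terminal, with its hydrogen on C1. The second molecule is the same in both members: a pyrone, a six-membered unsaturated lactone ring. In it, C8 bears the chlorine and is bonded to the carbonyl carbon, C3 bears a hydrogen and is bonded to the ring oxygen, and C5 and C9 link C3 to C8. Two new bonds form in each reaction, C8-C6 and C3-C1, and no bond breaks. C6-C1, a triple bond in the alkyne, is a double bond in the product. C9-C5 rises to a double bond, whereas C8-C9 and C5-C3 drop to single bonds. Each product is a bridged bicyclic lactone with C3 and C8 as bridgeheads. Three bridges of two atoms each join them: C5 and C9; C1 and C6; and the ring oxygen and carbonyl carbon. The chlorine remains on C8, and the changed group remains on C6, next to that bridgehead.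

The level and the medium stay the same throughout: B3LYP-D3(BJ)/def2-SVP, in the gas phase; both kinds of energy are asked on one set of geometries, optimised at B3LYP-D3(BJ)/def2-SVP, with the harmonic frequencies from there; two barriers that lie 1.0 kcal/mol or less apart count as too close to call; the two barriers have one kind of zero: the separated molecules; to get the zero-point-corrected energy, the harmonic vibrations' zero-point energy is added to the electronic energy.

In electronic energy, the tert-butyl member has a barrier of 17.6 kcal/mol and the 2-furyl member one of 13.5 kcal/mol; the 2-furyl member's is the lower by 4.1 kcal/mol.

In the zero-point-corrected energy the calculation gives 18.3 kcal/mol for the tert-butyl member and 14.0 kcal/mol for the 2-furyl member; the 2-furyl member's is the lower by 4.3 kcal/mol.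

Going from electronic energy to the zero-point-corrected energy, the barrier of the tert-butyl member moves by +0.7 kcal/mol, that of the 2-furyl member by +0.5 kcal/mol; with its sign, as the 2-furyl member's barrier less the tert-butyl member's, the gap reads -4.1 kcal/mol and then -4.3 kcal/mol: a move of 0.2 kcal/mol.

With 533 pairs of 315 reactions of this class counted, 0.7 kcal/mol is the median size of a barrier's move and 0.2 kcal/mol that of a gap's; eight of ten gaps move by 0.3 kcal/mol or less; counted over the 344 pairs whose gap is called in electronic energy: the same order in the zero-point-corrected energy in 336, the other order in none, too close to call in 8; this pair is among those counted.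

When a further pair of the class is taken up, carry the gap over from electronic energy to the zero-point-corrected energy unchanged and allow 0.3 kcal/mol, which covers eight cases of ten; the barriers themselves move at least twice as far: 0.7 kcal/mol in the median against 0.2 kcal/mol; these numbers are on the change of the kind of energy alone, not on how true the harmonic treatment is.

Worked on this pair: a move of 0.2 kcal/mol, within the 0.3 kcal/mol that eight of ten keep; the order of the two holds, with the 2-furyl member the lower in electronic energy as in the zero-point-corrected energy.

How often such an estimate holds was counted on some computed cases of the class; for further cases it may hold less often.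

Outside that comparison, on the same geometries, the more reliable ωB97M-V/def2-TZVP gives electronic barriers of 24.4 kcal/mol for the tert-butyl member and 21.4 kcal/mol for the 2-furyl member.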